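We begin with what the forecaster could see: the structures, the two bonds that change, the level and the medium. It saw no number of the calculation, so everything it said had to come from the drawing. Let us put that drawing on the board: `C1C[C@@H](Cc2ccccc12)[N:2](CCC[CH2:6][Br:7])[C@H]1C[C@](CC1)(C(NCc1cc(C(F)(F)F)cc(c1)C(F)(F)F)=O)C(C)C>>c1cc2CC[C@@H](Cc2cc1)[N+:2]1([C@@H]2CC[C@](C(C)C)(C(NCc3cc(C(F)(F)F)cc(C(F)(F)F)c3)=O)C2)[CH2:6]CCC1.[Br-:7]`.

The change drawn is a displacement of bromide by an amine of the same chain, which closes a ring.

In the reactant N2 is a neutral amine nitrogen with three carbon substituents. One of them is a four-carbon chain whose terminal carbon C6 bears Br7. In the product N2 carries a positive formal charge and Br7 stands apart as bromide. N2-C6 forms and C6-Br7 breaks. The new ring in the product has five members.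

Now let us follow the forecaster's thinking. The forecaster reasoned that a neutral molecule parting into a cation and an anion in the gas phase should pay for that charge separation in the barrier. It argued that bromide should leave readily and that a trialkyl nitrogen should attack well. The forecaster expected the five-membered geometry to help as well. It thought the two ring substituents on N2 would work against this, as forming the quaternary centre should add cost. The forecaster concluded with one value for the barrier from these opposing effects. The forecaster reasoned that the separated charges would be paid for by nitrogen-carbon bonding only with C6-Br7 strongly stretched. It expected N2-C6 to be well formed at the saddle point, though somewhat long on account of the substituents at nitrogen.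

Now we turn to the calculation. Behind both geometries and energies stands the neural network potential OrbMol v2. For everything we write from here on, the scale is gas-phase electronic energy, from the minimum at the start of the path.

The computation yields a 23.2 kcal/mol barrier. The blind forecast of 23.0 kcal/mol for the barrier proved 0.2 kcal/mol too low. For the step as a whole we write down a reaction energy of -9.4 kcal/mol between the minima at either end, where the products stay together as an ion pair. The barrier comes from one starting conformer.

What do the two changing bonds look like? The bond orders are Wiberg's, computed with GFN2-xTB. The saddle point carries an N2-C6 bond order of 0.28 at the transition state and a C6-Br7 bond order of 0.59.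

Now the lengths, with the new bond on the left of the board. For the finished bond we have N2-C6 of length 1.53 Å at the path's product end. Beside it we write N2-C6 measuring 2.12 Å in the transition state. The guess of 2.05 Å for N2-C6 came out 0.07 Å too short.

The bond to bromine gets two entries on the right, C6-Br7 measuring 1.95 Å at the start of the path and C6-Br7 measuring 2.45 Å at the saddle point. The forecast of 2.60 Å for C6-Br7 came out 0.15 Å too long. The potential was trained to match ωB97M-V in def2-TZVPD.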